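`CS[c:6]1o[cH:8][cH:4][cH:1]1.C/[CH:3]=[CH:2]/C=O`

I start with the drawings. There are five furans and one partner. Each furan carries one group on C6, a ring carbon joined to the ring oxygen. The other carbon joined to that oxygen is C8, and it carries only hydrogen. Between them lie C1, next to C6, and C4, next to C8. The partner is `C/[CH:3]=[CH:2]/C=O` in all five cases. Its C3 carries the methyl group and its C2 carries the aldehyde group. The group that varies sits right on a reacting atom, and that atom meets the methyl-bearing C3.

I write out one case, the methylthio member: `CS[c:6]1o[cH:8][cH:4][cH:1]1.C/[CH:3]=[CH:2]/C=O>>CS[C@@:6]12O[C@@H:8]([CH:4]=[CH:1]1)[C@H:2](C=O)[C@H:3]2C`. Two bonds form, C6-C3 and C8-C2. I count the reacting atoms: C6, C1, C4, C8, C2, C3. That makes a ring of six atoms at the transition state. C1-C4 rises to a double bond. C6-C1 drops to a single bond. C4-C8 drops to a single bond. C3-C2 drops to a single bond. No bond breaks. The ring oxygen stays on both C6 and C8, and it bridges them in the product `CS[C@:6]12[CH:1]=[CH:4][C@H:8](O1)[C@H:2](C=O)[C@H:3]2C`. I check the neighbours of C6 there: oxygen, C1, C3 and the group. C8 ends up with oxygen, C4, C2 and its hydrogen. The group on C6 and the methyl group on C3 now stand on neighbouring carbons. I am settled on that picture of the bonds.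

Next, what differs. The methylthio member, `CS[c:6]1[cH:1][cH:4][cH:8]o1`, puts sulfur on C6. The chloro member, `Clc1ccco1`, puts chlorine there. The bromo member, `Brc1ccco1`, puts bromine there. The ethyl member, `CCc1ccco1`, puts a methylene carbon there, with a methyl group behind it. The methoxy member, `COc1ccco1`, puts oxygen there. I sort them by what is drawn. Two carry one halogen atom and nothing beyond it. Two carry a heteroatom with a methyl group behind it. One carries a carbon chain. Everything else in the drawings stays the same from member to member.

Here is what a forecaster expected from the structures alone. The forecaster reasoned that the barrier would depend on how well the group feeds electron density into the furan. It thought that size at the C6-C3 contact would offset some of that. The forecaster expected that the methylthio group would give the lowest barrier, with sulfur lone pairs feeding the ring. It expected that the methoxy group would come next, as a strong donor of small size. The forecaster judged that the ethyl group would sit in the middle, as a weak donor adding some size at C6. It reasoned that both halogens would withdraw from the ring and give barriers above those of the other three. It thought that bromine would pay the smaller penalty of the two, and that chlorine would give the highest barrier of all.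

I leave the drawings now and turn to energies. Barriers are counted from the separated molecules; unless something else is named they are given in electronic energy, in the gas phase, at ωB97M-V/def2-TZVP//B3LYP-D3(BJ)/def2-SVP.

The sequence of the five comes next. The blind forecast that the barriers would rise in the order the methylthio member, the methoxy member, the ethyl member, the bromo member and the chloro member stays open: the calculation does not settle it: in rising order of the barrier in electronic energy above the separated molecules at ωB97M-V/def2-TZVP//B3LYP-D3(BJ)/def2-SVP in the gas phase: the methoxy member, 20.0 kcal/mol, and the ethyl member, 20.8 kcal/mol, and the methylthio member, 20.8 kcal/mol, and the bromo member, 20.9 kcal/mol, and the chloro member, 21.0 kcal/mol, about the same.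

How wide is that spread? The calculation puts it at a range of 1.0 kcal/mol between the lowest and the highest value of the barrier in electronic energy above the separated molecules at ωB97M-V/def2-TZVP//B3LYP-D3(BJ)/def2-SVP in the gas phase in the series. There is a second set of barriers for the same structures. It comes with a range of 1.3 kcal/mol between the lowest and the highest value of the barrier in electronic energy above the separated molecules at B3LYP-D3(BJ)/def2-SVP in the gas phase in the series.

Which other quantity changes from member to member? I take the reaction energy. In rising order of the reaction energy in electronic energy between the separate, relaxed molecules of the two sides at ωB97M-V/def2-TZVP//B3LYP-D3(BJ)/def2-SVP in the gas phase: the methoxy member, -14.2 kcal/mol, and the bromo member, -14.0 kcal/mol, and the chloro member, -14.0 kcal/mol, about the same; the methylthio member, -11.6 kcal/mol, and the ethyl member, -10.9 kcal/mol, about the same.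

Now I go to the saddle point itself. Charges are IAO charges and bond orders are Wiberg bond orders in the IAO basis, at B3LYP-D3(BJ)/def2-SVP. The transition state is central in all five members.

I want the two forming bonds, member by member. C8-C2 at the transition state of the methylthio member, 2.27 Å, is longer than C6-C3, 1.96 Å. C8-C2 at the transition state of the chloro member, 2.33 Å, is longer than C6-C3, 1.97 Å, and C8-C2 at the transition state of the bromo member, 2.32 Å, is longer than C6-C3, 1.98 Å. C6-C3 at the transition state of the ethyl member, 1.95 Å, is shorter than C8-C2, 2.32 Å, and C6-C3 at the transition state of the methoxy member, 1.96 Å, is shorter than C8-C2, 2.29 Å.

One quantity remains, and it sits on the atom that carries the group. What charge does C6 hold at the transition state? In rising order of the charge on C6 at the transition state: the methylthio member, 0.08 e; the bromo member, 0.11 e; the chloro member, 0.16 e; the ethyl member, 0.20 e; the methoxy member, 0.38 e.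

I also look at the partner's two reacting carbons, in the two members with a heteroatom and a methyl group on C6. The methylthio structure comes up with -0.22 e on C2 at the transition state of the methylthio member and -0.10 e on C3. Beside those I set -0.22 e on C2 at the transition state of the methoxy member and -0.12 e on C3.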